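`C[Si](C)(C)[N:1]=[N+:3]=[N-:8].C=CC[CH:2]=[CH2:4]`

The ring in which the bonds change has five atoms, N1, N3 and N8 of the azide and C2 and C4 of the alkene, in the reaction `C[Si](C)(C)[N:1]=[N+:3]=[N-:8].C=CC[CH:2]=[CH2:4]>>C=CC[C@@H:2]1[N:8]=[N:3][N:1]([Si](C)(C)C)[CH2:4]1`. N1 carries the trimethylsilyl group, N3 bears the formal positive charge and N8 the formal negative charge. C4 is the methylene end of the reacting double bond, and C2 carries the chain with the second double bond, which is drawn alike on both sides of the arrow. N1-C4 forms and N8-C2 forms, closing the ring; N1-N3 drops to a single bond, and C4-C2 drops to a single bond. The step drawn here, read from left to right, is a 1,3-dipolar cycloaddition of an azide to an alkene.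

One saddle point lies between these structures, and "the barrier" of that saddle point can be quoted as several numbers, all correct. How high is it, and how far does the figure move with the kind of energy and with the level of theory? Unless something else is named, barriers are counted from the separated molecules and given in electronic energy, in the gas phase, at ωB97M-V/def2-TZVP//B3LYP-D3(BJ)/def2-SVP. The calculation gives a barrier of 21.4 kcal/mol in electronic energy above the separated molecules at ωB97M-V/def2-TZVP//B3LYP-D3(BJ)/def2-SVP in the gas phase.

The kinds of energy can now be taken in turn, starting from this bare electronic energy. Zero-point energy is the energy of vibration that a molecule retains in its lowest vibrational state. With this term included, the step shows a barrier of 22.8 kcal/mol in electronic energy with zero-point energy above the separated molecules at ωB97M-V/def2-TZVP//B3LYP-D3(BJ)/def2-SVP in the gas phase. At B3LYP-D3(BJ)/def2-SVP in the gas phase, electronic energy with zero-point energy in place of electronic energy raises the barrier, counted from the separated molecules, by 1.4 kcal/mol. Enthalpy is the next kind, and here the step has a barrier of 22.0 kcal/mol in enthalpy above the separated molecules at ωB97M-V/def2-TZVP//B3LYP-D3(BJ)/def2-SVP in the gas phase. At B3LYP-D3(BJ)/def2-SVP in the gas phase, enthalpy in place of electronic energy moves the barrier, counted from the separated molecules, by 0.6 kcal/mol: the two values count as about the same.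

Turning to free energy, the harmonic treatment yields a barrier of 35.9 kcal/mol in free energy (harmonic, 1 atm) above the separated molecules at ωB97M-V/def2-TZVP//B3LYP-D3(BJ)/def2-SVP in the gas phase. At B3LYP-D3(BJ)/def2-SVP in the gas phase, free energy (harmonic, 1 atm) in place of electronic energy raises the barrier, counted from the separated molecules, by 14.5 kcal/mol. The treatment of the low modes comes next, and the optimised structures yield a barrier of 36.4 kcal/mol in free energy (low modes after Grimme, 1 atm) above the separated molecules at ωB97M-V/def2-TZVP//B3LYP-D3(BJ)/def2-SVP in the gas phase. At B3LYP-D3(BJ)/def2-SVP in the gas phase, free energy (low modes after Grimme, 1 atm) in place of electronic energy raises the barrier, counted from the separated molecules, by 15.0 kcal/mol. What does the standard state do to these figures? The harmonic treatment gives a barrier of 34.1 kcal/mol in free energy (harmonic, 1 M) above the separated molecules at ωB97M-V/def2-TZVP//B3LYP-D3(BJ)/def2-SVP in the gas phase. At B3LYP-D3(BJ)/def2-SVP in the gas phase, free energy (harmonic, 1 M) in place of electronic energy raises the barrier, counted from the separated molecules, by 12.7 kcal/mol. The low modes after Grimme give a barrier of 34.5 kcal/mol in free energy (low modes after Grimme, 1 M) above the separated molecules at ωB97M-V/def2-TZVP//B3LYP-D3(BJ)/def2-SVP in the gas phase. At B3LYP-D3(BJ)/def2-SVP in the gas phase, free energy (low modes after Grimme, 1 M) in place of electronic energy raises the barrier, counted from the separated molecules, by 13.1 kcal/mol.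

The level of theory is the other choice here, with the geometries held the same. One set of structures, the saddle point and the minima on both sides as optimised at B3LYP-D3(BJ)/def2-SVP, gives a barrier in electronic energy above the separated molecules in the gas phase of 15.1 kcal/mol at B3LYP-D3(BJ)/def2-SVP, 13.4 kcal/mol at B3LYP-D3(BJ)/6-31G(d), 19.8 kcal/mol at M06-2X/6-311+G(d,p) and 21.4 kcal/mol at ωB97M-V/def2-TZVP. Where do two of these levels stand against the geometry's own level? With B3LYP-D3(BJ)/def2-SVP as the reference, B3LYP-D3(BJ)/6-31G(d)//B3LYP-D3(BJ)/def2-SVP gives a barrier, counted from the separated molecules, that is 1.7 kcal/mol lower, in electronic energy in the gas phase. With B3LYP-D3(BJ)/def2-SVP as the reference, M06-2X/6-311+G(d,p)//B3LYP-D3(BJ)/def2-SVP gives a barrier, counted from the separated molecules, that is 4.7 kcal/mol higher, in electronic energy in the gas phase.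

That leaves the end of the path. The product `C=CC[C@H:2]1[CH2:4][N:1]([Si](C)(C)C)[N:3]=[N:8]1` has a closed five-membered ring, with the trimethylsilyl group still on N1 and a double bond drawn between N3 and N8. The step has a reaction energy that comes to -22.2 kcal/mol in electronic energy between the minima at the two ends of the path at ωB97M-V/def2-TZVP//B3LYP-D3(BJ)/def2-SVP in the gas phase. The same path shows a reaction energy that comes to -17.9 kcal/mol in electronic energy between the minima at the two ends of the path at B3LYP-D3(BJ)/def2-SVP in the gas phase.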